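The reactant `C[C:4](=[O:9])[C:2](C1OCCO1)=[C:10]=[O:3]` carries a five-membered ring with two oxygen atoms. That ring is bonded to C2. C2 is also double-bonded to C10, and C10 is double-bonded to O3: a ketene unit. The other neighbour of C2 is C4, a ketone carbon with a methyl group and a double bond to O9. Read along the chain, O9, C4, C2 and C10 are four atoms with a double bond at each end and a single bond in the middle. The other reactant, `C[C:5](C(F)(F)F)=[O:7]`, is a ketone as well: C5 bears a methyl group and a trifluoromethyl group and is double-bonded to O7. It offers a pair of atoms, C5 and O7, joined by one double bond. This pair can bridge the two ends of the chain: O9 can reach C5, and C10 can reach O7. That pairing is the one drawn in the product, `C[C:4]1=[C:2](C2OCCO2)[C:10](=[O:3])[O:7][C@:5](C)(C(F)(F)F)[O:9]1`. Here O9 is bonded to C5 and O7 is bonded to C10, and the four chain atoms and the two ketone atoms stand in one ring. The ring of the product is six-membered and holds two oxygen atoms. The double bonds have moved as well: the one left in the chain lies between C4 and C2, and C10 is now part of an ester group, with O3 as its carbonyl oxygen. The oxygen-bearing ring on C2 and the methyl group on C4 stay as drawn.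

No structure was relaxed in a solvent: each number there rests on single points at the gas-phase geometries and is set against the gas phase; energies are electronic, at B3LYP-D3(BJ)/def2-SVP, the barrier counted from the complex of the two partners; 0.5 kcal/mol or less counts as about the same. In the calculation the step has a barrier of 13.6 kcal/mol in the gas phase. C5 in the product carries four different groups: the methyl group, the trifluoromethyl group, O7 and O9. In the conductor-like model acetonitrile lowers the barrier by 1.2 kcal/mol and toluene lowers it by 0.6 kcal/mol. In SMD acetonitrile lowers the barrier by 1.6 kcal/mol and toluene lowers it by 0.6 kcal/mol. Which of the two continuum models is used, the conductor-like one or SMD, moves the barrier by no more than 0.5 kcal/mol for either solvent. Charges are IAO charges. The labelled atoms are the ketone carbon C4 with its oxygen O9, the ring-bearing carbon C2, the ketene carbon C10 with its oxygen O3, and the second ketone's C5 and O7; O9-C5 forms, C10-O7 forms, C4-C2 rises to a double bond, O9-C4 drops to a single bond, C2-C10 drops to a single bond and C5-O7 drops to a single bond. Signs aside, the labelled atoms bear about as much charge at the transition state as at the reactant end of the path. Of every 100 steps computed alike whose labelled atoms bear about as much charge, signs aside, at the transition state, acetonitrile in the conductor-like model lowers the barrier in 46, leaves it about the same in 36 and raises it in 18: this step is one of the 46 with the lower barrier; in SMD acetonitrile lowers this step's barrier.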